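`[cH:4]1[c:7](c(O)c2c(cccc2)c1)[C:5](=[O:2])[NH:3][c:8]1ccc(Cl)cc1[NH2:6]`

Both sides of the step carry the same bonds: a naphthalene frame, a hydroxy group on the ring carbon bonded to C7, a carbonyl carbon C5 attached to C7, and N3 joining C5 to an aryl ring through C8. That aryl ring bears an amino group holding H6 on a ring carbon bonded to C8, and a chloro group opposite C8. The molecule is drawn here: `[cH:4]1[c:7](c(O)c2c(cccc2)c1)[C:5](=[O:2])[NH:3][c:8]1ccc(Cl)cc1[NH2:6]` The moving part is the C5-N3 bond. No bond forms or breaks: this is a turn around the carbon-nitrogen bond in an N-aryl amide. The group on N3 carries H3 and C8 past O2, while C5, C7 and the naphthalene frame form the fixed side. The energies and coordinates were produced by the neural network potential OrbMol v2.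

The forecaster read C5-N3 as an amide bond with partial double character, whose rotation broke the overlap between the lone pair on N3 and the carbonyl. The start looked like the usual secondary amide, flat and well conjugated, with C8 beside O2 and H6 reaching O2 in a weak hydrogen bond. The hydroxy group, also donating to O2, was judged to stay in place, polarise the carbonyl and stiffen the bond a little. Against this, the forecaster weighed the aryl ring on N3 drawing away part of the lone pair and the naphthyl ring on C5 competing weakly, and still placed the barrier fairly high, with the lost H6 contact adding a little. The end form, its aryl ring facing the naphthalene near C4, was pictured as forced out of plane and deprived of the H6 contact, and therefore as lying well above the start. At the transition state, the forecaster had N3 pyramidalising and its lone pair leaving the carbonyl, with the axis stretching.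

The potential imitates ωB97M-V in def2-TZVPD. The calculation follows the rotation from the starting form over a saddle point to a second minimum. Barriers start from the starting form, in gas-phase electronic energy, where nothing else is named. It finds a barrier of 13.5 kcal/mol in electronic energy. The path was followed from a single initial conformer. With thermal terms included, the climb amounts to a barrier of 13.6 kcal/mol in free energy at 298 K, low modes treated after Grimme. On the barrier in electronic energy the forecaster offered 18.0 kcal/mol, which is 4.5 kcal/mol too high. The second minimum sits 3.3 kcal/mol above the first in electronic energy. In free energy at 298 K, end minus start is 2.7 kcal/mol. The guess for end minus start in electronic energy, 7.0 kcal/mol, came out 3.7 kcal/mol too high. The final form faces 10.2 kcal/mol in electronic energy for the reverse step.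

The side of O2 is held by C8 in the starting form and by H3 in the final form. The dihedral angle O2-C5-N3-H3 passes from about -170° in the starting form to 66° at the top of the barrier and to about 0° in the final form, and the dihedral angle O2-C5-N3-C8 is about -5° in the starting form, -55° at the top of the barrier and about -160° in the final form. At the top of the barrier C8 and H3 straddle the carbonyl plane and lean toward O2. C5-N3 passes from 1.35 Å through 1.44 Å at the top of the barrier to 1.36 Å. For the axis at the transition state the forecast was 1.43 Å, 0.01 Å too short. The angle sum at N3 moves from 359° through about 330° at the top of the barrier to 358°. C5-C7 is 1.48 Å in the starting form, 1.45 Å at the top of the barrier and 1.48 Å in the final form. In the starting form H6···O2 is 2.0 Å, at the top of the barrier 2.2 Å, in the final form 3.1 Å. In the starting form the twist about C5-C7 (zero when flat) is about 10°, at the top of the barrier about 0°, in the final form about 25°. Only one of the two ways over the top was calculated.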